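The difluoromethyl member: `C[C:3](=[O:4])[CH:8]=[C:5]=[O:10].C[C:9](C(F)F)=[O:2]>>C[C:3]1=[CH:8][C:5](=[O:10])[O:2][C@:9](C)(C(F)F)[O:4]1`. The 3-(trifluoromethyl)phenyl member: `C[C:3](=[O:4])[CH:8]=[C:5]=[O:10].C[C:9](c1cccc(C(F)(F)F)c1)=[O:2]>>C[C:3]1=[CH:8][C:5](=[O:10])[O:2][C@:9](C)(c2cccc(C(F)(F)F)c2)[O:4]1`.

The two reactions drawn here belong to one class: read from left to right, each is a [4+2] cycloaddition of an alpha-oxoketene with a carbonyl compound to a 1,3-dioxin-4-one.

Same in both: the alpha-oxoketene and everything that happens to it. C3 carries a methyl group and a double bond to O4. A single bond joins C3 to C8, which carries one hydrogen. C8 is double-bonded to C5, and C5 is double-bonded to O10. The partner in each case is a ketone: C9 is double-bonded to O2 and carries a methyl group.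

Two bonds form, O4-C9 and C5-O2, and they link the two molecules. No bond breaks as drawn. The rest is a reshuffling of double bonds: O4-C3 drops to a single bond, C8-C5 drops to a single bond, C9-O2 drops to a single bond, and C3-C8 rises to a double bond.

The changed group sits directly on C9, an atom that gains a bond. In the difluoromethyl member it is a carbon bearing two fluorines and one hydrogen. In the 3-(trifluoromethyl)phenyl member it is a benzene ring joined to C9, with the trifluoromethyl group meta to that point of attachment.

Each product has a six-membered ring. Going round it from C9: O2, C5, C8, C3, O4, and back to C9. O10 stays outside the ring as the carbonyl oxygen on C5. C9 holds both ring oxygens, the methyl group and the changed group, and each product is drawn as one enantiomer at that centre.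

The zero of both barriers is the separated molecules; each structure is the one optimised at B3LYP-D3(BJ)/def2-SVP, whatever the level of its energy; no lower barrier is named where the two lie within 1.0 kcal/mol; all barriers here are electronic energies in the gas phase.

At M06-2X/def2-TZVP one finds a barrier of 4.2 kcal/mol for the difluoromethyl member and of 5.7 kcal/mol for the 3-(trifluoromethyl)phenyl member: the difluoromethyl member has the lower barrier, by 1.5 kcal/mol.

At ωB97M-V/def2-TZVP, the difluoromethyl member has a barrier of 2.7 kcal/mol and the 3-(trifluoromethyl)phenyl member one of 3.7 kcal/mol, a gap of 1.0 kcal/mol: too close to call.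

From M06-2X/def2-TZVP to ωB97M-V/def2-TZVP the difluoromethyl member's barrier moves by -1.5 kcal/mol and the 3-(trifluoromethyl)phenyl member's by -2.0 kcal/mol; the gap, the 3-(trifluoromethyl)phenyl member's barrier less the difluoromethyl member's, goes from +1.5 kcal/mol to +1.0 kcal/mol: a move of 0.5 kcal/mol.

Among 628 counted pairs that 377 reactions of the class form, a single barrier moves by a median of 1.3 kcal/mol, the gap of a pair by a median of 0.3 kcal/mol, signs left aside; eight of ten gaps stay within 0.6 kcal/mol; 302 of the pairs have a gap that is called at M06-2X/def2-TZVP: at ωB97M-V/def2-TZVP the order is kept in 245 of these, turned round in none and too close to call in 57; this pair is one of those counted.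

Turning to a further pair of the class, take the gap at M06-2X/def2-TZVP as the estimate of the gap at ωB97M-V/def2-TZVP, usually to within 0.6 kcal/mol; the barriers themselves move at least twice as far: 1.3 kcal/mol in the median against 0.3 kcal/mol; how true either level is lies outside these numbers.

This pair's own move of the gap, 0.5 kcal/mol, lies within the 0.6 kcal/mol that covers eight cases of ten; the difluoromethyl member has the lower barrier at M06-2X/def2-TZVP; at ωB97M-V/def2-TZVP the two are too close to call.

How often such an estimate holds was counted on some computed cases of the class; for further cases it may hold less often.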